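The reactant `Cl[C@@H:5]1[CH:1]=[CH:9][CH:8]=[CH:4]1` is a five-membered carbon ring. C5 is its only saturated atom and carries two things besides its ring neighbours: a chlorine atom and the hydrogen H5. On either side of C5 stand C1 and C4, each the end of a double bond as drawn, C1 to C9 and C8 to C4, with C9 and C8 joined by a single bond.

In the product `Cl[C:5]1=[CH:1][CH:9]=[CH:8][CH2:4]1` the chlorine still sits on C5, but the former H5 now sits on the neighbouring C4. So H5-C5 breaks and H5-C4 forms. The drawn double bonds move round the ring with it. C5-C1 rises to a double bond, and C9-C8 rises to a double bond. C1-C9 drops to a single bond, and C8-C4 drops to a single bond. The saturated atom of the ring is C4 in the product, and the chlorine ends on a carbon of a double bond.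

Several things are open. Do all these changes happen in a single passage, or does the path pause between them? Where along the passage does the transition state lie? How high is it? And where does H5 stand between its two carbons on the way up and on the way down?

Some conventions are needed for the answers. In what follows by bond order is meant the Wiberg bond order in the IAO basis. For the energies, the level is B3LYP-D3(BJ)/def2-SVP in the gas phase and the energies are given in electronic energy, unless something else is named; a barrier is counted from the minimum at the reactant end of the path.

The shape of the path is the thing to settle at the start. The calculation finds that along the path the bonds change in one stage.

Now to the hydrogen on the reactant side of the summit. The things to look at are its distances to C5 and to C4, and what each contact is worth in bond order. According to the calculation, 27% into the stretch of the path in which the bonds change, the electronic energy at B3LYP-D3(BJ)/def2-SVP in the gas phase stands at 19.7 kcal/mol above the minimum at the reactant end of the path; H5-C4 is 1.59 Å long (bond order 0.14), H5-C5 is 1.16 Å long (0.73).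

Where is the top? The calculation finds that the transition state lies at 50% of the stretch of the path in which the bonds change. As for its character, judged by how far the bond changes have come, the transition state is central.

How do the two bonds to H5 stand in their own progress? For the bond being given up, the calculation finds that H5-C5 reaches half of its change at 49% of the stretch of the path in which the bonds change. For the bond being made, H5-C4 reaches half of its change at 53% of that stretch.

Beyond the summit the same two distances and bond orders are worth a second look, now on the product side. The calculation finds that 75% into the stretch of the path in which the bonds change, the electronic energy at B3LYP-D3(BJ)/def2-SVP in the gas phase stands at 17.7 kcal/mol above the minimum at the reactant end of the path; H5-C4 is 1.17 Å long (bond order 0.73), H5-C5 is 1.58 Å long (0.14).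

There remains the height of the summit. The calculation gives a 27.0 kcal/mol barrier in electronic energy above the minimum at the reactant end of the path at B3LYP-D3(BJ)/def2-SVP in the gas phase. On the same geometries the second method gives a 27.5 kcal/mol barrier in electronic energy above the minimum at the reactant end of the path at ωB97M-V/def2-TZVP//B3LYP-D3(BJ)/def2-SVP in the gas phase.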